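How high is the barrier for `[CH:3]#[N+:6][NH-:7].CN(C)C(=O)[CH:9]=[C:5](C)C>>CN(C)C(=O)[C@H:9]1[NH:7][N:6]=[CH:3][C:5]1(C)C`, and what does its transition state look like?

The forecaster reasoned that the electron-rich carbon end C3 should attack C5 ahead of the nitrogen end. That was the first idea anyone would take from these two structures, so let us see what stands around those atoms.

The step drawn here, read from left to right, is a 1,3-dipolar cycloaddition of a nitrile imine to an alkene.

Partner A is `[CH:3]#[N+:6][NH-:7]`, which bears C3, N6 and N7, and partner B is `C[C:5](C)=[CH:9]C(=O)N(C)C`, which bears C5 and C9. Two bonds must form, C3-C5 and N7-C9. The product has a ring of five atoms: C3, N6, N7, C9 and C5. C5 carries two methyl groups, and C9 carries the dimethylamide group.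

Now let us go on with the forecaster's reasoning. The nitrogen end N7 should reach C9 more slowly, and the forecaster inferred that the C3-C5 contact would be the more advanced of the two. The forecaster argued that two things should oppose a very tight C3-C5 contact. The methyl groups on C5 would stand in the way of the incoming dipole, and a tertiary amide would activate the alkene only weakly. The forecaster expected both forming bonds to stay long, with C3-C5 the shorter of the two. The forecaster judged that the transition state should be early because the cycloaddition should be strongly exothermic, and that the partners would largely keep their own geometry.

For the barrier, the forecaster reasoned that a small nitrile imine should be a reactive dipole; the same methyl groups and the weak activation by the amide would push the climb up somewhat. The forecaster reasoned that counting from the complex of the two partners should add to the figure.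

Now let us open the calculation and take one thing at a time, beginning with the carbon end. The optimised structure has C3-C5 at 2.17 Å at the transition state. The forecast of 2.22 Å for C3-C5 turned out 0.05 Å too long, which counts as a hit. At the nitrogen end the same structure shows N7-C9 at 2.51 Å. The forecast of 2.48 Å for N7-C9 turned out 0.03 Å too short, which counts as a hit. For comparison, the finished ring has C3-C5 at 1.52 Å at the product end of the path and N7-C9 at 1.47 Å.

Lengths are one measure, and bond orders give us another. The charges are IAO charges and the bond orders are of Wiberg's kind, in the IAO basis, at B3LYP-D3(BJ)/def2-SVP. The saddle point carries a C3-C5 bond order of 0.32 at the transition state and an N7-C9 bond order of 0.21. The bonds inside the partners have their own values there: a C3-N6 bond order of 2.13, a C5-C9 bond order of 1.52 and an N6-N7 bond order of 1.50.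

Charge is the next thing to look at. In the calculation, partner A has given up 0.10 e of charge at the transition state, and partner B has taken up 0.10 e of charge at the transition state. On the orbital side, the gap from the HOMO of partner A to the LUMO of partner B at B3LYP-D3(BJ)/def2-SVP, 5.8 eV, and the gap from the HOMO of partner B to the LUMO of partner A at B3LYP-D3(BJ)/def2-SVP, 5.7 eV, are about the same.

Now we can ask how far the new bonds have come. C3-C5 stands at 33% of its change in bond order at the transition state, and N7-C9 stands at 21% of its change in bond order. The two forming bonds have made 27% of their change in bond order on average. The blind forecast that the transition state would be early holds: the transition state is early.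

Finally we come to the first part of your question, the height of the climb. The setting, unless another is named: electronic energy, ωB97M-V/def2-TZVP//B3LYP-D3(BJ)/def2-SVP, the gas phase, with a barrier measured from the complex of the two partners. The path has a single stage. Over that path the calculation arrives at a reaction energy that comes to -56.8 kcal/mol in electronic energy between the minima at the two ends of the path at ωB97M-V/def2-TZVP//B3LYP-D3(BJ)/def2-SVP in the gas phase. For the climb itself, level after level on the same structures (the saddle point and the minima on both sides, from B3LYP-D3(BJ)/def2-SVP), the barrier in electronic energy above the complex of the two partners in the gas phase reads 15.8 kcal/mol at B3LYP-D3(BJ)/def2-SVP, 16.5 kcal/mol at B3LYP-D3(BJ)/def2-TZVP, 15.0 kcal/mol at M06-2X/6-31G(d), 17.7 kcal/mol at ωB97X-D/def2-SVP and 16.4 kcal/mol at ωB97M-V/def2-TZVP. The blind forecast of 14.0 kcal/mol for the barrier in electronic energy above the complex of the two partners at ωB97M-V/def2-TZVP//B3LYP-D3(BJ)/def2-SVP in the gas phase turned out 2.4 kcal/mol too low.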